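Notes to self, beginning with what sits on the reacting atoms, left side of this one first: `C[Si:9](C)(C)[N:5](c1cccc(F)c1)[CH:2]=[O:1]>>C[Si:9](C)(C)[O:1]/[CH:2]=[N:5]/c1cccc(F)c1`. N5 is the crowded junction of the reactant, or rather the atom everything hangs from: it carries three groups, namely the trimethylsilyl group through Si9, a fluorophenyl ring, and the formyl group through C2. The fluorine stands meta to the ring carbon bonded to N5. C2 carries one hydrogen, a double bond to O1 and a single bond to N5. So the left side is a formamide with silicon on its nitrogen. O1 has one neighbour, C2. Si9 has four neighbours: three methyl groups and N5. Neither side of the reaction has a formal charge.

Now the right side. Si9 still has its three methyl groups, but its fourth neighbour is O1. C2 keeps its hydrogen and now has a single bond to O1 and a double bond to N5. N5 has two neighbours left, C2 and the ring carbon. Both sides carry the same atoms, so this is an isomerisation: nothing enters and nothing leaves. The silyl group ends up on oxygen, and that oxygen stands two atoms along from the nitrogen it begins on, past C2.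

Bookkeeping for the step: one bond forms, one breaks, and two change their order. The carbon-oxygen double bond of the formyl group has to become a single bond, and the carbon-nitrogen single bond has to become a double bond. The aryl ring, its fluorine, the three methyl groups and the hydrogen on C2 are the same on both sides as drawn.

How high is the barrier to this shift? No structure was relaxed in a solvent: each number there rests on single points at the gas-phase geometries and is set against the gas phase; energies are electronic, at B3LYP-D3(BJ)/def2-SVP, the barrier counted from the minimum at the reactant end of the path; 0.5 kcal/mol or less counts as about the same. For the silyl shift the calculation finds a barrier of 19.9 kcal/mol in the gas phase. Acetonitrile raises the barrier by 0.9 kcal/mol in the conductor-like model and raises it by 0.2 kcal/mol in SMD: the second counts as about the same as in the gas phase. Si9 is the atom that changes partner in this step, going from N5 to O1. Toluene raises the barrier by 0.5 kcal/mol in the conductor-like model and raises it by 0.2 kcal/mol in SMD: both count as about the same as in the gas phase. C2 stands between N5 and O1 on both sides of the reaction. Acetonitrile and toluene leave the barrier about where the other does, 0.4 kcal/mol apart, both in the conductor-like model. The charges are IAO charges. The labelled atoms are Si9, the silicon of the trimethylsilyl group, N5, the nitrogen bearing the aryl ring, C2, the formyl carbon, and O1, the formyl oxygen; Si9-O1 forms, Si9-N5 breaks, N5-C2 rises to a double bond and C2-O1 drops to a single bond. At the transition state the labelled atoms bear about as much charge, signs aside, as at the reactant end of the path. Of every 100 steps computed alike whose labelled atoms bear about as much charge, signs aside, at the transition state, acetonitrile in the conductor-like model lowers the barrier in 46, leaves it about the same in 36 and raises it in 18: this step is one of the 18 with the higher barrier; in SMD acetonitrile leaves this step's barrier about the same.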